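Let us begin with what the forecaster could see and what it could not. It had the structures on the board, the bonds that change, the level, the medium and the question, and it had no number from the calculation. We stand where it stood and write the step out: `C[N-:2][N+:9]#[C:7]C(F)(F)F.C[C:3]#[C:8]C(F)F>>C[n:2]1[n:9][c:7](C(F)(F)F)[c:3](C)[c:8]1C(F)F`. The step drawn here, read from left to right, is a 1,3-dipolar cycloaddition of a nitrile imine to an alkyne. Partner A is `C[N-:2][N+:9]#[C:7]C(F)(F)F`, which bears N2, C7 and N9, and partner B is `C[C:3]#[C:8]C(F)F`, which bears C3 and C8.

Let us read the drawing slowly. In partner A, N2 carries a methyl group and the formal negative charge. N9 carries the formal positive charge and is joined to C7 by a triple bond. C7 carries the trifluoromethyl group. In partner B, C3 and C8 are joined by a triple bond, with a methyl group on C3 and a difluoromethyl group on C8. Two bonds form, C7-C3 and N2-C8, and they close a ring of five atoms: N2, N9, C7, C3 and C8. Every substituent stays on the atom that bore it.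

What would somebody make of that with no computer at hand? The forecaster reasoned that the trifluoromethyl group would pull electron density away from C7 and make that carbon the electrophilic end of the dipole. N2 should keep the nucleophilic character of an anionic nitrogen. On the alkyne, the forecaster took the methyl group to push density into C3 and the difluoromethyl group to pull it from C8, a polarity that is probably mistaken, since both groups tend to shift the π density towards C8 and leave C3 the poorer carbon. On the forecaster's premise, C7 should then meet the richer alkyne carbon, and N2 should meet the poorer one. The forecaster concluded that the carbon-carbon bond between this polarised pair would be the more advanced of the two. It expected C7-C3 to stand shorter than N2-C8 at the transition state.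

For the height of the climb, the forecaster thought that a nitrile imine would be a reactive dipole. It reasoned that two substituents on the alkyne would make the approach harder. The forecaster judged these points together and arrived at a number for the barrier above the complex. The forecaster pictured a transition state with little of the new bonding developed and an alkyne only beginning to bend, and it concluded that the transition state would be early.

Now we turn to the calculation and take the geometry first. The optimised transition state has a single imaginary frequency of 305i cm-1. Across the new carbon-carbon contact the structure shows a C7-C3 distance of 2.33 Å at the transition state; the forecast of 2.25 Å for C7-C3 was 0.08 Å too short, which counts as a hit. Across the carbon-nitrogen contact we read an N2-C8 distance of 2.46 Å. The forecast of 2.40 Å for N2-C8 was 0.06 Å too short, which counts as a hit. For scale, the finished ring has a C7-C3 distance of 1.42 Å at the product end of the path and an N2-C8 distance of 1.37 Å.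

Let us go back to the transition state and ask how far the bonds have come. The bond orders are of Wiberg's kind, in the IAO basis and the charges are IAO charges, at B3LYP-D3(BJ)/def2-SVP. The new bonds stand as C7-C3 with a bond order of 0.22 at the transition state and N2-C8 with a bond order of 0.17. The old framework gives N9-N2 with a bond order of 1.55, C7-N9 with a bond order of 2.01 and C3-C8 with a bond order of 2.56. C7-C3 has made 17% of its change in bond order, and N2-C8 has made 13% of its change in bond order. On average the two forming bonds stand at 15% of their change in bond order, and the structure has a synchronicity of 0.89 at the transition state. At the transition state, C7-C3 and N2-C8 are about equally far along. C7-C3 makes up 67% of the stretching of the two forming bonds in the imaginary mode, and N2-C8 makes up 33% of the stretching of the two forming bonds in the imaginary mode. Along the path the bonds change in one stage. On where this structure stands, the blind forecast that the transition state would be early holds: this is an early transition state.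

We now need energies. Unless something else is named, an energy here is a free energy (harmonic, 1 atm) at ωB97M-V/def2-TZVP on geometries from B3LYP-D3(BJ)/def2-SVP in the gas phase and a barrier is counted from the complex of the two partners. Let us look at the frontier orbitals. Partner A has the HOMO of partner A at -7.0 eV at B3LYP-D3(BJ)/def2-SVP and the LUMO of partner A at -1.4 eV at B3LYP-D3(BJ)/def2-SVP. Partner B has the HOMO of partner B at -7.8 eV at B3LYP-D3(BJ)/def2-SVP and the LUMO of partner B at 0.2 eV at B3LYP-D3(BJ)/def2-SVP. The gap from the HOMO of partner A to the LUMO of partner B at B3LYP-D3(BJ)/def2-SVP, 7.3 eV, is larger than the gap from the HOMO of partner B to the LUMO of partner A at B3LYP-D3(BJ)/def2-SVP, 6.4 eV. As for charge moved between them, partner A has given up 0.04 e of charge at the transition state, and partner B has taken up 0.04 e of charge at the transition state.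

Across the whole step we have a reaction energy of -102.4 kcal/mol at ωB97M-V/def2-TZVP//B3LYP-D3(BJ)/def2-SVP in the gas phase, in free energy (harmonic, 1 atm), between the minima at the two ends of the path. The climb comes out as a barrier of 14.7 kcal/mol at ωB97M-V/def2-TZVP//B3LYP-D3(BJ)/def2-SVP in the gas phase, in free energy (harmonic, 1 atm), above the complex of the two partners. The blind forecast of 15.0 kcal/mol for the barrier in free energy (harmonic, 1 atm) above the complex of the two partners at ωB97M-V/def2-TZVP//B3LYP-D3(BJ)/def2-SVP in the gas phase was 0.3 kcal/mol too high, which counts as a hit.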